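`c1ccc([CH:2]=[N+:7]=[N-:9])cc1.C[C:4](C)=[S:1]`

In the diazo compound, C2 carries a phenyl ring and one hydrogen and is double-bonded to N7, the middle atom of the chain C2, N7, N9. N7 bears the formal positive charge and the end nitrogen N9 the formal negative charge. In the partner, a thioketone, C4 carries two methyl groups and is double-bonded to the sulfur atom S1. The step as drawn is `c1ccc([CH:2]=[N+:7]=[N-:9])cc1.C[C:4](C)=[S:1]>>C[C:4]1(C)[N:9]=[N:7][C@H:2](c2ccccc2)[S:1]1`. As drawn, from left to right, this step is a 1,3-dipolar cycloaddition of a diazo compound to a thiocarbonyl group. The carbon C2 takes up the sulfur: the new bond C2-S1 forms. The end nitrogen N9 takes up the thioketone carbon: the new bond N9-C4 forms. C2-N7 drops to a single bond, and S1-C4 drops to a single bond. The product is an uncharged five-membered ring with a nitrogen-nitrogen double bond in it. C2 now bears the phenyl ring, one hydrogen, S1 and N7, while C4 bears two methyl groups, S1 and N9. Counted from the separated molecules: electronic energies, gas phase, geometries from B3LYP-D3(BJ)/def2-SVP throughout. At M06-2X/def2-TZVP this step's barrier is 7.4 kcal/mol, at ωB97M-V/def2-TZVP 6.0 kcal/mol: a move by -1.4 kcal/mol. For that change the class's median is -1.2 kcal/mol over 41 steps computed alike; eight of ten lie between -1.7 kcal/mol and -0.5 kcal/mol; this step lies inside that span. A next step of this class computed alike: its barrier at M06-2X/def2-TZVP plus the class's median, give or take 0.7 kcal/mol, is what to expect at ωB97M-V/def2-TZVP: it held in eight of ten or more of these steps. With nothing added this step's barriers at M06-2X/def2-TZVP and at ωB97M-V/def2-TZVP lie 1.4 kcal/mol apart; with the median added the sum reads 6.2 kcal/mol and misses by 0.2 kcal/mol: within the allowance. This step belongs to the 41 steps counted.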